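How far along its path does the saddle point of this step lie, and does the step go with the others of its class?

Let us begin with the bonds to be made and broken, and read them off the reaction as drawn: `CC(=O)[C:6]#[N+:3][N-:2]C.N#C[C:5]#[CH:9]>>CC(=O)[c:6]1[n:3][n:2](C)[cH:9][c:5]1C#N`. Two bonds form, C6-C5 and N2-C9. No bond breaks outright: no atom leaves, and every atom of both reactants stands in the product. Two further bonds change, and both are drawn triple on the left: C6-N3 and C5-C9. On the right they are bonds of the new ring, and the ring no longer shows them as triple.

The step drawn here, read from left to right, is a 1,3-dipolar cycloaddition of a nitrile imine to an alkyne.

Now take the molecules one at a time, going slowly over what sits on each reacting atom. The nitrile imine offers three reacting atoms in a chain: C6, N3 and N2. C6 is triple-bonded to N3, N3 carries the formal positive charge, and N2 carries the formal negative charge. N2 also bears a methyl group. C6 bears an acetyl group, bonded through its carbonyl carbon. N3, in the middle of the chain, bears no group at all.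

The alkyne is a small molecule of three carbons in a row with a nitrogen at the end. It offers two reacting atoms, C5 and C9, joined by the triple bond. C9 carries the only hydrogen of the molecule. C5 carries the cyano group.

The product is a pyrazole, a five-membered ring with two neighbouring nitrogens, and it is drawn with no formal charge. Walk around the ring and you meet C6, N3, N2, C9 and C5, and then C6 again. The new bond C6-C5 joins the carbon with the acetyl group to the carbon with the cyano group. The new bond N2-C9 joins the nitrogen with the methyl group to the carbon with the hydrogen. The acetyl group and the cyano group therefore stand on neighbouring ring carbons, C6 and C5. The methyl group stays on N2, the hydrogen stays on C9, and N3 stays bare, with C6 and N2 as its two ring neighbours. The carbonyl group of the acetyl and the cyano group itself are drawn alike on both sides.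

How far a bond has come means the share that it has made of its change in Wiberg bond order between the path's two ends; energies are electronic, at B3LYP-D3(BJ)/def2-SVP, in the gas phase, counted from the complex of the two partners. 7.8 kcal/mol up to the saddle point, -104.4 kcal/mol from end to end of the path. At the saddle point C6-C5 measures 2.54 Å (bond order 0.16) and N2-C9 measures 2.15 Å (bond order 0.28). There the two forming bonds have come 16% of their way on the mean; in its class, 149 steps computed alike, the median is 15% and eight of ten lie between 13% and 17%: this step lies at the upper edge of that span, within a point of its end. Up to a reaction energy of -107.9 kcal/mol, their median, these steps make up the more downhill half, with saddle points at a median of 14%; the other half at 16%: 2 points apart, the more downhill half the less far along, but step by step the tie is weak (a correlation of +0.44 between reaction energy and progress; under +0.50): in this class the two halves do not part clearly; this step is of the less downhill half. Three classes, computed alike and ordered by their median reaction energies, each with that median and, behind it, the median of how far the bonds have come at its saddle points: this step's own class, 149 steps: -107.9 kcal/mol, 15%; 97 steps of the kind a transfer of two hydrogens from an amine borane to a carbonyl group: -15.3 kcal/mol, 38%; 46 steps of the kind a 1,3-shift of a silyl group from nitrogen to oxygen: +9.2 kcal/mol, 51%. In this step's class the bonds have come within 2 points of the class's median in eight of ten or more of the steps: so much to allow for on a next step of the class.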